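`C[C:3](=[O:9])[O:8][C@:7](C)(c1ccccc1)[CH3:6]`

Six atoms make up the ring in which the bonds of this step change at the saddle point: H6, C6, C7, O8, C3 and O9, taken in that sequence around the ring. The reaction as drawn is `C[C:3](=[O:9])[O:8][C@:7](C)(c1ccccc1)[CH3:6]>>C[C:3]([OH:9])=[O:8].C[C:7](c1ccccc1)=[CH2:6]`. The step drawn here, read from left to right, is an ester pyrolysis (syn elimination of an acid from a carboxylic or carbonic ester).

The reactant, `C[C:3](=[O:9])[O:8][C:7](C)([CH3:6])c1ccccc1`, is the acetate ester of a tertiary alcohol. C3 is the carbonyl carbon of the acetyl group: it bears a methyl group, a double bond to O9 and a single bond to O8. O8 is the ester oxygen, and it joins the acetyl group to C7. C7 bears four groups as drawn: O8, C6, a second methyl group and a phenyl group, and it carries no hydrogen of its own. C6 is one of the two methyl carbons on C7, and H6 is one of its three hydrogens. The other two hydrogens on C6 carry no label, and no bond of the phenyl group stands among those that change.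

Two bonds break, H6-C6 and C7-O8, and one new bond forms, H6-O9. C6-C7 rises to a double bond, O8-C3 rises to a double bond, and C3-O9 drops to a single bond. One molecule thus gives two. The fragment that holds C3 is acetic acid, `C[C:3](=[O:8])[OH:9]`, in which O9 now bears the former H6 and O8 is the carbonyl oxygen. The other fragment is the alkene `[CH2:6]=[C:7](C)c1ccccc1`, in which C6 is a methylene end and C7 bears the methyl and phenyl groups and no oxygen.

Both barriers count from the reactant at its lowest located minimum, at B3LYP-D3(BJ)/def2-SVP in the gas phase, with geometries and harmonic frequencies of that level; in this class one molecule passes through the saddle point. The energy that vibrations keep at absolute zero, the zero-point energy, differs between starting point and saddle point: that difference is added. The barrier goes from 37.9 kcal/mol in electronic energy to 33.8 kcal/mol with zero-point energy: by -4.1 kcal/mol. Over 208 counted reactions of the class: a median of -4.7 kcal/mol, -5.1 kcal/mol to -4.2 kcal/mol for four in five. What to try on a further reaction of the class: take off 4.7 kcal/mol, allow a margin of 0.5 kcal/mol; at least four cases in five stayed inside that. Here: 33.2 kcal/mol with the median correction, 33.8 kcal/mol by the calculation: 0.6 kcal/mol apart, outside the margin.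

How often such an estimate holds was counted on some computed cases of the class; for further cases it may hold less often.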